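The bonds to make are the ones that the reaction `CC(=O)[CH:9]=[N+:2]=[N-:8].CCC[C:3](C)=[CH2:5]>>CCC[C@:3]1(C)[N:8]=[N:2][C@H:9](C(C)=O)[CH2:5]1` asks for: C9-C5 and N8-C3. No bond is drawn as breaking outright. C9-N2 drops to a single bond, and C5-C3 drops to a single bond. On the left, C9 carries a hydrogen and the acetyl group and is double-bonded to N2, with N8 at the end of the chain. On the right, C3 carries a methyl group and a propyl chain, and C5 is the methylene end of the alkene. In the product, C3, C5, C9, N2 and N8 make up a five-membered ring with a nitrogen-nitrogen double bond in it.

As drawn, from left to right, this step is a 1,3-dipolar cycloaddition of a diazo compound to an alkene.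

The calculation locates the saddle point and the minima on both sides at B3LYP-D3(BJ)/def2-SVP in gas phase. At the saddle point the reacting atoms form a ring of five atoms, and the carbonyl group on C9 is s-trans: its oxygen lies on the side of its bond to C9 away from the double bond C9-N2. Every other level is a single point on those geometries.

When a colleague hands me a barrier, I want to know whose number it is. How high is this saddle point at each level? What does each level say about the product? And how large is the shift from the level of the geometry to each of the others?

Unless something else is named, an energy here is an electronic energy at B3LYP-D3(BJ)/def2-SVP in the gas phase and a barrier is counted from the separated molecules. For the optimised structures themselves, the calculation has a barrier of 16.0 kcal/mol in electronic energy above the separated molecules at B3LYP-D3(BJ)/def2-SVP in the gas phase. The first single point brings a barrier of 19.2 kcal/mol in electronic energy above the separated molecules at M06-2X/6-311+G(d,p)//B3LYP-D3(BJ)/def2-SVP in the gas phase. Keeping that functional's name and changing the basis set brings a barrier of 22.0 kcal/mol in electronic energy above the separated molecules at M06-2X/def2-TZVP//B3LYP-D3(BJ)/def2-SVP in the gas phase. The next name on my list gives a barrier of 19.8 kcal/mol in electronic energy above the separated molecules at ωB97M-V/def2-TZVP//B3LYP-D3(BJ)/def2-SVP in the gas phase. The last single point gives a barrier of 19.1 kcal/mol in electronic energy above the separated molecules at ωB97X-D/def2-SVP//B3LYP-D3(BJ)/def2-SVP in the gas phase.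

Now the other end of the path, the ring product set against the two starting molecules. For the optimised structures, the computed figure is a reaction energy of -29.1 kcal/mol in electronic energy between the separate, relaxed molecules of the two sides at B3LYP-D3(BJ)/def2-SVP in the gas phase. The first single point brings a reaction energy of -33.9 kcal/mol in electronic energy between the separate, relaxed molecules of the two sides at M06-2X/6-311+G(d,p)//B3LYP-D3(BJ)/def2-SVP in the gas phase. With the second basis set comes a reaction energy of -30.2 kcal/mol in electronic energy between the separate, relaxed molecules of the two sides at M06-2X/def2-TZVP//B3LYP-D3(BJ)/def2-SVP in the gas phase. The next name gives a reaction energy of -34.9 kcal/mol in electronic energy between the separate, relaxed molecules of the two sides at ωB97M-V/def2-TZVP//B3LYP-D3(BJ)/def2-SVP in the gas phase. The last gives a reaction energy of -36.9 kcal/mol in electronic energy between the separate, relaxed molecules of the two sides at ωB97X-D/def2-SVP//B3LYP-D3(BJ)/def2-SVP in the gas phase.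

Back to the barrier, which is the figure I plan around. How large is the shift for each of the four single points, taken in the same order? For the first of them, going from B3LYP-D3(BJ)/def2-SVP to M06-2X/6-311+G(d,p)//B3LYP-D3(BJ)/def2-SVP, in electronic energy in the gas phase, raises the barrier, counted from the separated molecules, by 3.2 kcal/mol. Next, going from B3LYP-D3(BJ)/def2-SVP to M06-2X/def2-TZVP//B3LYP-D3(BJ)/def2-SVP, in electronic energy in the gas phase, raises the barrier, counted from the separated molecules, by 6.0 kcal/mol. For the third, going from B3LYP-D3(BJ)/def2-SVP to ωB97M-V/def2-TZVP//B3LYP-D3(BJ)/def2-SVP, in electronic energy in the gas phase, raises the barrier, counted from the separated molecules, by 3.8 kcal/mol. Finally, going from B3LYP-D3(BJ)/def2-SVP to ωB97X-D/def2-SVP//B3LYP-D3(BJ)/def2-SVP, in electronic energy in the gas phase, raises the barrier, counted from the separated molecules, by 3.1 kcal/mol.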